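Reading the drawing of `C/[N+:8]([CH2-:4])=[CH:2]/C#N.C[C:5]#[C:1]Br>>C[N:8]1[CH2:4][C:5](C)=[C:1](Br)[C@H:2]1C#N`: C2 carries a cyano group and one hydrogen, C4 is a methylene end with the formal negative charge, N8 between them has a methyl group and the formal positive charge, C1 carries bromine, and C5 carries a methyl group. As drawn, from left to right, this step is a 1,3-dipolar cycloaddition of an azomethine ylide to an alkyne. The ylide is an open chain of C4, N8 and C2, with a double bond drawn from nitrogen to the cyano-bearing carbon. The alkyne has C1 and C5 joined by a triple bond, with bromine and methyl at its two ends. The right side is one molecule, `C[C:5]1=[C:1](Br)[C@@H:2](C#N)[N:8](C)[CH2:4]1`, a five-membered ring running N8, C4, C5, C1, C2. Two new bonds close it: C2-C1 forms and C4-C5 forms. What is gone is no link between atoms but one bond each from two multiple bonds: the double bond from nitrogen to C2 is drawn single in the product, and C1-C5 is drawn double where the alkyne has it triple. The product carries no formal charges. C2, with four different neighbours, is drawn as a stereocentre in the product. One set of geometries, optimised at B3LYP-D3(BJ)/def2-SVP, serves both levels; all energies are electronic energies in the gas phase; a reaction energy is the difference between the separate, relaxed molecules of the two sides. This step's reaction energy is -68.9 kcal/mol at B3LYP/def2-SVP and -77.4 kcal/mol at B3LYP-D3(BJ)/def2-SVP, a shift of -8.5 kcal/mol. In this class, with 482 steps counted, the shift has a median of -7.4 kcal/mol, eight of ten from -9.2 kcal/mol to -6.0 kcal/mol; this step, one of those counted, lies inside that span. As to a further step of the class, the reaction energy at B3LYP-D3(BJ)/def2-SVP is estimated as the one at B3LYP/def2-SVP less 7.4 kcal/mol, usually to within 1.8 kcal/mol, as far as that span reaches from the median; the margin tells how well the one level can stand in for the other in this class, not how accurate either is. On this step: -68.9 kcal/mol less 7.4 kcal/mol gives -76.3 kcal/mol, against -77.4 kcal/mol at B3LYP-D3(BJ)/def2-SVP; the two values lie 1.1 kcal/mol apart, inside the margin.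

How often such an estimate holds was counted on some computed cases of the class; for further cases it may hold less often.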